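Here is the step as drawn: `COC(=O)[C:7]1=[CH:4]C[CH:5]=[CH:8]1.COC(=O)C[CH:1]=[O:2]>>COC(=O)C[C@@H:1]1[C@H:4]2C[C@H:5]([CH:8]=[C:7]2C(=O)OC)[O:2]1`. On the ring molecule, the ester group sits on C7, an inner carbon of the two ring double bonds, and C8 beside it carries a hydrogen. The outer carbons, C4 and C5, each carry a hydrogen and are tied to each other through the ring's methylene group. On the open-chain molecule, the aldehyde carbon C1 carries a hydrogen and a methylene group that leads on to a second ester group, and O2 is the aldehyde oxygen.

The step drawn here, read from left to right, is a hetero-Diels-Alder reaction of a diene with a heterodienophile.

Reading the two sides against each other, C4-C1 forms and C5-O2 forms. C1-O2 drops to a single bond, C4-C7 and C8-C5 drop to single bonds, and C7-C8 rises to a double bond. The transition state here is the endo one, and its reacting atoms form a ring of six atoms.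

How high is the barrier for this step? From which starting point is it counted? How far does the number move when the method or the surroundings change?

For the numbers that come, unless the sentence names something else, read every energy as electronic energy at ωB97M-V/def2-TZVP on geometries from B3LYP-D3(BJ)/def2-SVP in the gas phase and every barrier as measured from the separated molecules. On that footing the step has to clear a 17.0 kcal/mol barrier at ωB97M-V/def2-TZVP//B3LYP-D3(BJ)/def2-SVP in the gas phase, in electronic energy, above the separated molecules.

The two molecules also form a complex, and that gives a second place to start counting. Starting from that complex, the same saddle point comes with a 25.0 kcal/mol barrier at ωB97M-V/def2-TZVP//B3LYP-D3(BJ)/def2-SVP in the gas phase, in electronic energy, above the complex of the two partners. How far apart do the two starting points lie with the method that built the geometries? Counted from the complex of the two partners the barrier in electronic energy at B3LYP-D3(BJ)/def2-SVP in the gas phase is 11.7 kcal/mol higher than counted from the separated molecules. One caution: in a basis of this size each partner borrows the other's basis functions once the two are close, which lowers the complex and the transition state by a few kcal/mol against the separated molecules (basis-set superposition).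

Now for the method, with the structures left alone. Keeping the structures of the saddle point and of the minima on both sides as B3LYP-D3(BJ)/def2-SVP gave them, the barrier in electronic energy above the separated molecules in the gas phase is 11.7 kcal/mol at B3LYP-D3(BJ)/def2-SVP, 17.8 kcal/mol at B3LYP-D3(BJ)/def2-TZVP, 18.3 kcal/mol at ωB97X-D/6-311+G(d,p), 15.1 kcal/mol at ωB97X-D/def2-SVP and 17.0 kcal/mol at ωB97M-V/def2-TZVP. Take the shifts one method at a time. With B3LYP-D3(BJ)/def2-SVP as the reference, ωB97X-D/def2-SVP//B3LYP-D3(BJ)/def2-SVP gives a barrier, counted from the separated molecules, that is 3.4 kcal/mol higher, in electronic energy in the gas phase. Moving on, with B3LYP-D3(BJ)/def2-SVP as the reference, B3LYP-D3(BJ)/def2-TZVP//B3LYP-D3(BJ)/def2-SVP gives a barrier, counted from the separated molecules, that is 6.1 kcal/mol higher, in electronic energy in the gas phase. The remaining shift is of the same kind: with B3LYP-D3(BJ)/def2-SVP as the reference, ωB97X-D/6-311+G(d,p)//B3LYP-D3(BJ)/def2-SVP gives a barrier, counted from the separated molecules, that is 6.6 kcal/mol higher, in electronic energy in the gas phase.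

The surroundings come at the end of this tour. At B3LYP-D3(BJ)/def2-SVP, in electronic energy, a conductor-like polarizable continuum model of toluene in place of the gas phase raises the barrier, counted from the separated molecules, by 1.3 kcal/mol. With the other model of that solvent, at B3LYP-D3(BJ)/def2-SVP, in electronic energy, the SMD (solvation model based on density) continuum model of toluene in place of the gas phase raises the barrier, counted from the separated molecules, by 2.3 kcal/mol. For the second solvent, at B3LYP-D3(BJ)/def2-SVP, in electronic energy, a conductor-like polarizable continuum model of acetonitrile in place of the gas phase raises the barrier, counted from the separated molecules, by 2.4 kcal/mol. With its other model, at B3LYP-D3(BJ)/def2-SVP, in electronic energy, the SMD (solvation model based on density) continuum model of acetonitrile in place of the gas phase raises the barrier, counted from the separated molecules, by 2.9 kcal/mol.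

Where does the step lead? It leads to the bridged product `COC(=O)C[C@H]1O[C@H]2C=C(C(=O)OC)[C@@H]1C2`. The step has a reaction energy of -3.1 kcal/mol at B3LYP-D3(BJ)/def2-SVP in the gas phase, in electronic energy, between the minima at the two ends of the path. The step shows a reaction energy of -7.7 kcal/mol at ωB97M-V/def2-TZVP//B3LYP-D3(BJ)/def2-SVP in the gas phase, in electronic energy, between the minima at the two ends of the path.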